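`[H]/N=[C:6](\[O:7]C)[C:5](C)(C)/[C:8](C)=N\[H]`

C8-O7 has to form, C5-C8 has to break and C6-O7 has to break, and all three stand in this drawing: `[H]/N=[C:6](\[O:7]C)[C:5](C)(C)/[C:8](C)=N\[H]>>C[C:5](C)=[C:6]=N.[H]/N=[C:8](/C)[O:7]C`. The steps of one class all share one pattern of changing bonds between the same elements; in this step a carbon-oxygen bond forms, a carbon-carbon bond breaks, a carbon-oxygen bond breaks and a carbon-carbon single bond becomes a double bond; the members are steps that start from one molecule, taken from two public data sets and computed anew. The sorting looks at the changing bonds and at which of them share an atom, at nothing beyond in the molecule; the members hold up to 10 non-hydrogen atoms.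

The reactant is one open chain built round C5, a carbon with four carbon neighbours: two methyl groups, C6 and C8. C6 and C8 each carry a double bond to a nitrogen, and each of those nitrogens bears one hydrogen. C6 also carries O7, the oxygen of a methoxy group, and that end of the chain is an imidate. C8 also carries a methyl group, and that end of the chain is a ketimine. O7 has one single bond to C6 and one to its methyl group. Along the chain, three bonds lie between C8 and O7: C5-C8, C5-C6 and C6-O7. None of the carbons C5, C6 and C8 bears a hydrogen, and no atom in the drawing has a formal charge.

In this one step, C5-C6 rises to a double bond. At the saddle point, C5, C6, O7 and C8 form a ring of four atoms. The one molecule ends up as two. One product, `C[C:5](C)=[C:6]=N`, is a ketenimine: C6 now has two double bonds and no oxygen, and C5 has three neighbours. The other, `[H]/N=[C:8](/C)[O:7]C`, is methyl acetimidate: C8 now bears the methoxy oxygen O7.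

In this class one molecule passes through the saddle point; its barriers here are measured from the minimum at the reactant end of the path, at B3LYP-D3(BJ)/def2-SVP, on that level's own geometries and harmonic frequencies, the gas ideal at 1 atm, 298.15 K. A Gibbs free energy of activation adds to the electronic barrier the changes in zero-point energy, thermal enthalpy and, times minus the temperature, entropy. This step has an electronic barrier of 75.0 kcal/mol; in free energy it stands at 69.7 kcal/mol: a correction of -5.3 kcal/mol. By itself the entropy term is -1.1 kcal/mol: on one molecule's way to the saddle point, translation and nearly all rotation stay as they were. 325 steps of the class are counted: their median correction is -2.8 kcal/mol, and four of five run from -4.6 kcal/mol to -1.5 kcal/mol; this step's correction lies under that range. On a further step of the class take 2.8 kcal/mol off the electronic barrier and keep a margin of 1.8 kcal/mol: that held in at least four of five counted steps. On this step the rule predicts 72.2 kcal/mol, the calculation finds 69.7 kcal/mol, 2.5 kcal/mol away, outside the margin.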